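How far along its path does the saddle point of this step lie, and where does that place the step among others of its class?

Start with the groups on the ring of `O=[C:1]1[CH2:7][C@@:9](c2ccco2)(C(F)(F)F)[O:6]1`. C9 carries two substituents outside the ring: a trifluoromethyl group and a furan ring, attached through the furan carbon next to the furan oxygen. With O6 and C7 as its ring neighbours, C9 has four different groups and no hydrogen, and it is the one stereocentre of the molecule. C7 is a methylene group, with two hydrogens beyond its two ring bonds. C1 carries the carbonyl oxygen outside the ring and no other substituent. O6 is the ring oxygen, bonded to C1 and C9 and bearing nothing else. The ring as drawn has four members, running C1, C7, C9, O6, and the carbonyl carbon C1 stands between O6 and C7.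

The step as drawn is `O=[C:1]1[CH2:7][C@@:9](c2ccco2)(C(F)(F)F)[O:6]1>>O=[C:1]=[CH2:7].FC(F)(F)[C:9](c1ccco1)=[O:6]`.

The step drawn here, read from left to right, is a [2+2] cycloreversion of a beta-lactone to a ketene and a carbonyl compound.

Two bonds break, both of them ring bonds: C7-C9 and O6-C1. They share no atom, so the ring comes apart into two fragments, one holding C1 and C7, the other holding C9 and O6. Each of the four ring atoms loses one ring bond and keeps the other. C7-C1 rises to a double bond, and C1 keeps its carbonyl oxygen. That fragment is the ketene `[CH2:7]=[C:1]=O`, in which C1 is bonded only to C7 and to that oxygen, and C7 still has its two hydrogens. C9-O6 rises to a double bond as well. That fragment is the carbonyl compound `[O:6]=[C:9](c1ccco1)C(F)(F)F`, a ketone. The trifluoromethyl group and the furan ring stay on C9, so the carbonyl carbon C9 stands directly between them. The furan ring takes part in none of the bond changes. In the ketone C9 has three neighbours and is no longer a stereocentre.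

Counted from the minimum at the reactant end of the path, the energies are electronic, at B3LYP-D3(BJ)/def2-SVP in the gas phase; how far a bond has come is measured by the share made of its change in Wiberg bond order from end to end of the path. The barrier comes to 49.1 kcal/mol, the reaction energy to +22.5 kcal/mol. The saddle point in numbers: C7-C9 2.41 Å (bond order 0.28) and O6-C1 1.65 Å (bond order 0.56).

At the saddle point the two breaking bonds have come 58% of their way on the mean; its class, 143 steps computed alike, has a median of 62%, with eight of ten from 55% to 68%: this step lies inside that span. Up to a reaction energy of +25.4 kcal/mol, their median, these steps make up the less uphill half, with saddle points at a median of 57%; the other half at 65%: in this class the bonds have come less far at the saddle points of the less uphill steps; this step is of the less uphill half. Beside two other classes computed alike, from the most downhill on, each with its median reaction energy and the median of how far the bonds have come at its saddle points: a 1,3-dipolar cycloaddition of a nitrile ylide to an alkene, 166 steps: -61.9 kcal/mol, 23%; a cycloreversion of a primary ozonide to a carbonyl oxide and a carbonyl compound, 32 steps: -10.1 kcal/mol, 54%; this step's class, 143 steps: +25.4 kcal/mol, 62%. On the same geometries the more reliable ωB97M-V/def2-TZVP gives this step a barrier of 58.4 kcal/mol and a reaction energy of +26.8 kcal/mol. At ωB97M-V/def2-TZVP the median reaction energy for this step's class would be about +28 kcal/mol in place of +25.4 kcal/mol. At ωB97M-V/def2-TZVP the median reaction energy for the 1,3-dipolar cycloaddition of a nitrile ylide to an alkene would be about -70 kcal/mol in place of -61.9 kcal/mol.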